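Two reactions to keep side by side: the benzyl member, `c1ccc(C[C@H:7]2[CH:5]=[CH:2][CH2:9]2)cc1>>c1ccc(C/[CH:7]=[CH:5]/[CH:2]=[CH2:9])cc1`, and the isobutyl member, `CC(C)C[C@H:7]1[CH:5]=[CH:2][CH2:9]1>>CC(C)C/[CH:7]=[CH:5]/[CH:2]=[CH2:9]`. The pair shown is made of two reactions of a single class: each time, from left to right as drawn, an electrocyclic ring opening of a cyclobutene.

One group is swapped between them, the substituent on C7: a benzyl group in the benzyl member, an isobutyl group in the isobutyl member. Each left-hand side is a cyclobutene, a four-membered carbon ring with one double bond and that one substituent. In ring order the atoms are C7, C5, C2, C9, with C9 bonded to C7. Each right-hand side is an open-chain diene with C9 as its methylene end, drawn E at C7-C5. In both members, C7-C9 breaks and the ring is gone. C5-C2 drops to a single bond. C7-C5 rises to a double bond, and C2-C9 rises to a double bond. The substituent stands directly on C7, an atom whose bonds change, on both sides: on the left C7 is a ring carbon bonded to C5 and C9, on the right it is the diene end opposite C9. In both members a methylene joins the group to C7; beyond it the benzyl member has a phenyl ring, the isobutyl member a carbon bearing two methyl groups.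

Structures are not part of the comparison: reactants and products are those optimised at B3LYP-D3(BJ)/def2-SVP for both levels; for both members the reaction energy is taken between the reactant and the product, each at its lowest located minimum, right-hand side less left-hand side; reaction energies are ranked with their signs, the more negative being the lower, and not ranked at 1.0 kcal/mol or less apart; neither the kind of energy nor the medium changes: each number is an electronic reaction energy in the gas phase. The reaction energies at M06-2X/def2-TZVP are -11.2 kcal/mol (the benzyl member) and -12.4 kcal/mol (the isobutyl member): a difference of 1.2 kcal/mol, and the isobutyl member lies lower. At ωB97M-V/def2-TZVP the benzyl member shows a reaction energy of -9.8 kcal/mol, the isobutyl member one of -10.9 kcal/mol: the isobutyl member is lower in reaction energy by 1.1 kcal/mol. Run the isobutyl member's reaction forwards and the benzyl member's backwards, on paper: the energy of that exchange is the isobutyl member's reaction energy less the benzyl member's. As the level changes, the benzyl member's reaction energy shifts by +1.4 kcal/mol, the isobutyl member's by +1.5 kcal/mol; the difference reads -1.2 kcal/mol at M06-2X/def2-TZVP and -1.1 kcal/mol at ωB97M-V/def2-TZVP and so changes by 0.1 kcal/mol. For 177 counted pairs from 120 reactions of the class, the median shift of a reaction energy is 1.4 kcal/mol in size, the median change of a difference 0.2 kcal/mol; eight in ten differences change by 0.6 kcal/mol or less; of 107 pairs with a lower member at M06-2X/def2-TZVP, that member is still the lower at ωB97M-V/def2-TZVP in 95, the other one in none, and the call is too close in 12; this pair is one of the pairs counted for the class. In the case of one more pair from this class, estimate the difference at ωB97M-V/def2-TZVP by the one at M06-2X/def2-TZVP; eight times out of ten the two lie within 0.6 kcal/mol; the lower member stays the lower in 95 of 107 pairs that can be ranked; single reaction energies are shifted at least twice as much, 1.4 kcal/mol against 0.2 kcal/mol in the median; the accuracy of either level is not what these counts test. Carried over unchanged, this pair's difference would be off by 0.1 kcal/mol, within the 0.6 kcal/mol allowed; the ranking is the same both times: the isobutyl member lies lower at M06-2X/def2-TZVP and at ωB97M-V/def2-TZVP.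

How often such an estimate holds was counted on some computed cases of the class; for further cases it may hold less often.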